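You asked me: what does "the barrier" of this step mean, when one saddle point can be quoted as several numbers?

Let us start with the drawing: `FC(F)(F)/[CH:4]=[CH:2]/[CH:9]=[O:8].C1CC[C:7](=[CH2:1])C1>>FC(F)(F)[C@H:4]1[CH:2]=[CH:9][O:8][CH2:1][C:7]12CCCC2`. In the first molecule, C4 carries the trifluoromethyl group and is double-bonded to C2. C2 is joined to C9, the aldehyde carbon, which is double-bonded to O8. In the second molecule, C7 is a ring carbon, double-bonded to the methylene end C1.

The step drawn here, read from left to right, is a hetero-Diels-Alder reaction of a heterodiene with an alkene.

The new bonds are C4-C7 and O8-C1. C2-C9 rises to a double bond, while C4-C2, C9-O8 and C7-C1 each drop to a single bond. The product holds a six-membered ring that shares one carbon with a five-membered ring.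

Before any number, consider what a forecaster expected from the structures alone. The forecaster reasoned that the trifluoromethyl group would make C4 the most electrophilic carbon. It reasoned that C7 would support positive character best, so polarity should send C1 toward C4. The forecaster judged the drawn pairing of C4 with C7 to be a mismatch that should raise the barrier. A further cost was expected from bonding C4 to the fully substituted C7. For the reaction energy, the forecaster reasoned that trading three pi bonds for two sigma bonds and one pi bond should release energy. It expected the lost carbonyl bond and the new spiro center to hold that release back.

Now we need one convention: what follows is electronic energy at ωB97M-V/def2-TZVP on geometries from B3LYP-D3(BJ)/def2-SVP in the gas phase, with each barrier counted from the separated molecules, wherever nothing else is named. On that footing, our saddle point has a 30.8 kcal/mol barrier above the separated molecules, in electronic energy at ωB97M-V/def2-TZVP//B3LYP-D3(BJ)/def2-SVP in the gas phase. The blind forecast of 31.0 kcal/mol for the barrier in electronic energy above the separated molecules at ωB97M-V/def2-TZVP//B3LYP-D3(BJ)/def2-SVP in the gas phase turned out 0.2 kcal/mol too high, which counts as a hit.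

Where does the count begin? Change the starting point, and the same saddle point has a 34.0 kcal/mol barrier above the complex of the two partners, in electronic energy at ωB97M-V/def2-TZVP//B3LYP-D3(BJ)/def2-SVP in the gas phase.

Next, keep the structures and change the method. One set of structures, the saddle point and the minima on both sides as optimised at B3LYP-D3(BJ)/def2-SVP, gives a barrier in electronic energy above the separated molecules in the gas phase of 21.3 kcal/mol at B3LYP-D3(BJ)/def2-SVP, 31.2 kcal/mol at B3LYP/6-31G(d), 20.4 kcal/mol at B3LYP-D3(BJ)/6-31G(d), 30.0 kcal/mol at ωB97X-D/6-311+G(d,p) and 30.8 kcal/mol at ωB97M-V/def2-TZVP. Each alternative can be set against the value from the optimisation itself. For the first, going from B3LYP-D3(BJ)/def2-SVP to B3LYP/6-31G(d)//B3LYP-D3(BJ)/def2-SVP, in electronic energy in the gas phase, raises the barrier, counted from the separated molecules, by 9.9 kcal/mol. For the second, going from B3LYP-D3(BJ)/def2-SVP to B3LYP-D3(BJ)/6-31G(d)//B3LYP-D3(BJ)/def2-SVP, in electronic energy in the gas phase, moves the barrier, counted from the separated molecules, by 0.9 kcal/mol: the two values count as about the same. For the third, going from B3LYP-D3(BJ)/def2-SVP to ωB97X-D/6-311+G(d,p)//B3LYP-D3(BJ)/def2-SVP, in electronic energy in the gas phase, raises the barrier, counted from the separated molecules, by 8.7 kcal/mol.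

Last comes the surrounding medium, with two continuum models for each of two solvents. At B3LYP-D3(BJ)/def2-SVP, in electronic energy, a conductor-like polarizable continuum model of toluene in place of the gas phase raises the barrier, counted from the separated molecules, by 1.2 kcal/mol, and at B3LYP-D3(BJ)/def2-SVP, in electronic energy, the SMD (solvation model based on density) continuum model of toluene in place of the gas phase raises the barrier, counted from the separated molecules, by 2.2 kcal/mol. The second solvent gives its own pair: at B3LYP-D3(BJ)/def2-SVP, in electronic energy, a conductor-like polarizable continuum model of acetonitrile in place of the gas phase raises the barrier, counted from the separated molecules, by 2.3 kcal/mol, and at B3LYP-D3(BJ)/def2-SVP, in electronic energy, the SMD (solvation model based on density) continuum model of acetonitrile in place of the gas phase raises the barrier, counted from the separated molecules, by 2.9 kcal/mol.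

Now to where the step leads. The path ends with a reaction energy of -29.9 kcal/mol between the minima at the two ends of the path, in electronic energy at ωB97M-V/def2-TZVP//B3LYP-D3(BJ)/def2-SVP in the gas phase. The optimisation method itself gives a reaction energy of -27.2 kcal/mol between the minima at the two ends of the path, in electronic energy at B3LYP-D3(BJ)/def2-SVP in the gas phase. The two sides, taken apart, show a reaction energy of -33.6 kcal/mol between the separate, relaxed molecules of the two sides, in electronic energy at ωB97M-V/def2-TZVP//B3LYP-D3(BJ)/def2-SVP in the gas phase. The blind forecast of -21.0 kcal/mol for the reaction energy in electronic energy between the separate, relaxed molecules of the two sides at ωB97M-V/def2-TZVP//B3LYP-D3(BJ)/def2-SVP in the gas phase turned out 12.6 kcal/mol too high.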